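The dipole `[O-:5][N+:4]#[C:2]Br` carries bromine on C2. C2 is bonded to N4, which bears the formal positive charge, and O5 at the other end bears the formal negative charge. The alkene `O=[N+]([O-])/[CH:9]=[CH:1]/C1CC1` offers two reacting carbons with different substituents: C9 carries the nitro group, C1 carries the cyclopropyl ring, and each of them keeps one hydrogen. Either end of the dipole can reach either alkene carbon, and this gives a fork with two orientations. Each orientation makes two new bonds and closes a ring of five atoms, built from C1, C9, C2, N4 and O5. On the nitro-bearing carbon at oxygen path, C2-C1 forms and O5-C9 forms: `Br[C:2]#[N+:4][O-:5].O=[N+]([O-])/[CH:9]=[CH:1]/C1CC1>>O=[N+]([O-])[C@H:9]1[O:5][N:4]=[C:2](Br)[C@@H:1]1C1CC1`. The product `O=[N+]([O-])[C@H:9]1[O:5][N:4]=[C:2](Br)[C@@H:1]1C1CC1` has the nitro group on the ring carbon bonded to O5 and the cyclopropyl ring on the ring carbon bonded to C2, the carbon that bears bromine. On the nitro-bearing carbon at carbon path, C2-C9 forms and O5-C1 forms: `Br[C:2]#[N+:4][O-:5].O=[N+]([O-])/[CH:9]=[CH:1]/C1CC1>>O=[N+]([O-])[C@@H:9]1[C:2](Br)=[N:4][O:5][C@H:1]1C1CC1`. Its product `O=[N+]([O-])[C@@H:9]1[C:2](Br)=[N:4][O:5][C@H:1]1C1CC1` has the nitro group on the ring carbon bonded to C2 and the cyclopropyl ring on the ring carbon bonded to O5. In both products C1-C9 drops to a single bond, and the triple bond drawn between C2 and N4 appears as a double bond in the ring. The two paths differ in which alkene carbon meets which end of the dipole.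

The forecaster reasoned that C2 would be the electrophilic end of the dipole and that O5 would be its nucleophilic end. It reasoned that the nitro group would pull electron density from the alkene and make C1 the electrophilic site. The forecaster expected C9 to keep more of the pi density. It thought that the bent bonds of the cyclopropyl ring would donate into C1 and tolerate positive character there. The forecaster reasoned that O5 should reach for C1 and that C2 should reach for C9. The forecaster argued that the other orientation would place O5 on the carbon with the least appetite for a nucleophilic oxygen. It argued that this orientation would pair the two electrophilic ends and that the mismatch would raise its barrier. The forecaster expected that the nitro-bearing carbon at carbon path would have the lower barrier. It guessed a definite size for the gap between the two barriers.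

In the calculation, the level is ωB97M-V/def2-TZVP//B3LYP-D3(BJ)/def2-SVP in the gas phase and the energies are given in electronic energy, unless something else is named; a barrier is counted from the separated molecules. The blind forecast that the nitro-bearing carbon at carbon path would have the lower barrier holds: the barrier in electronic energy above the separated molecules at ωB97M-V/def2-TZVP//B3LYP-D3(BJ)/def2-SVP in the gas phase on the nitro-bearing carbon at carbon path, 9.8 kcal/mol, is lower than that on the nitro-bearing carbon at oxygen path, 11.6 kcal/mol. As for the separation of the two barriers, the blind forecast of 2.5 kcal/mol for the gap by which the nitro-bearing carbon at carbon path would lie below the other, both barriers taken in electronic energy above the separated molecules at ωB97M-V/def2-TZVP//B3LYP-D3(BJ)/def2-SVP in the gas phase, came out 0.7 kcal/mol too large, which counts as a hit.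

Each saddle point holds the reacting atoms in a ring of five atoms, and the two forming bonds are the ones to measure. By bond order is meant the Wiberg bond order in the IAO basis, at B3LYP-D3(BJ)/def2-SVP. The optimised structure of one saddle point shows C2-C1 at 2.18 Å and O5-C9 at 2.32 Å at the transition state of the nitro-bearing carbon at oxygen path. C2-C1 has covered 31% of the way to its product bond order, and O5-C9 has covered 20% of the way to its product bond order. The other orientation has its own pair of forming bonds, with C2-C9 at 2.24 Å and O5-C1 at 2.31 Å at the transition state of the nitro-bearing carbon at carbon path. C2-C9 has covered 27% of the way to its product bond order, and O5-C1 has covered 24% of the way to its product bond order. At the transition state of the nitro-bearing carbon at carbon path, C2-C9 and O5-C1 are about equally far along. Along the reaction coordinate, the transition state is early in both paths.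

The energies of the two saddle points can now be placed side by side: the barrier in electronic energy above the separated molecules at ωB97M-V/def2-TZVP//B3LYP-D3(BJ)/def2-SVP in the gas phase of the nitro-bearing carbon at carbon path lies 1.8 kcal/mol below that of the nitro-bearing carbon at oxygen path. The nitro-bearing carbon at carbon path is favoured over the nitro-bearing carbon at oxygen path, of the paths computed. At the product end of the two paths, the reaction energy in electronic energy between the separate, relaxed molecules of the two sides at ωB97M-V/def2-TZVP//B3LYP-D3(BJ)/def2-SVP in the gas phase on the nitro-bearing carbon at oxygen path, -55.4 kcal/mol, is lower than that on the nitro-bearing carbon at carbon path, -52.5 kcal/mol. The geometry level has its own pair of barriers: the barrier in electronic energy above the separated molecules at B3LYP-D3(BJ)/def2-SVP in the gas phase on the nitro-bearing carbon at carbon path, 5.1 kcal/mol, is lower than that on the nitro-bearing carbon at oxygen path, 6.7 kcal/mol.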